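`N#CC[C@H:1]1[CH:2]=[CH:6][CH2:7][S:9]1(=O)=O`

A: C1 bears the cyanomethyl group and C7 is an unsubstituted methylene, and both are bonded to S9, which carries two oxygens. Next to them stand C2 and C6, joined by a double bond. The whole is a five-membered ring, `N#CC[C@H:1]1[CH:2]=[CH:6][CH2:7][S:9]1(=O)=O`.

B: And what has to happen to it?

A: C1-S9 breaks and C7-S9 breaks. C1-C2 rises to a double bond, C6-C7 rises to a double bond, and C2-C6 drops to a single bond. Sulfur dioxide, `O=S=O`, leaves, and the diene `C=C/C=C\CC#N` stays behind.

B: What would one forecast from those structures alone?

A: The forecaster reasoned that the electrons of the two breaking bonds and of the ring double bond would reorganise in one pericyclic event. It expected one stage through a single transition state, with no intermediate.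

B: Would the two carbons behave alike?

A: The forecaster thought they would differ. It reasoned that a substituted carbon would tolerate developing radical or allylic character at the transition state better than a bare methylene. So C1-S9 should lengthen ahead of C7-S9, with both bonds expected to be stretched at the transition state.

B: And the position and height of the barrier?

A: The forecaster expected the step to be thermally demanding, because two strong carbon-sulfur bonds would have to weaken at once and the gain in conjugation should arrive only late. The forecaster reasoned that the overall change in electronic energy would be uphill, and it concluded that the transition state should be central. The forecaster guessed a definite figure for the barrier from this class of ring.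

B: Then let us follow the path. What do we look at?

A: The two distances from S9 to its ring carbons, and the bond order of each. For the numbers, energies are given in electronic energy at B3LYP-D3(BJ)/def2-SVP in the gas phase, unless something else is named, and a barrier is counted from the minimum at the reactant end of the path. Also, by bond order is meant the Wiberg bond order in the IAO basis.

B: Where do C1-S9 and C7-S9 stand on the climb?

A: At 24% of the stretch of the path in which the bonds change the electronic energy at B3LYP-D3(BJ)/def2-SVP in the gas phase is 16.5 kcal/mol above the minimum at the reactant end of the path, with C1-S9 at 2.07 Å (bond order 0.58), C7-S9 at 2.11 Å (0.57).

B: Where on the path is the highest point?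

A: The transition state comes at 51% of the stretch of the path in which the bonds change. As to its place, the blind forecast that the transition state would be central holds: judged by how far the bond changes have come, the transition state is central.

B: How high does it stand?

A: The calculation finds a barrier in electronic energy above the minimum at the reactant end of the path at B3LYP-D3(BJ)/def2-SVP in the gas phase that comes to 25.0 kcal/mol. Next to it stands a barrier in electronic energy above the minimum at the reactant end of the path at ωB97M-V/def2-TZVP//B3LYP-D3(BJ)/def2-SVP in the gas phase that comes to 40.0 kcal/mol. The blind forecast of 33.0 kcal/mol for the barrier in electronic energy above the minimum at the reactant end of the path at B3LYP-D3(BJ)/def2-SVP in the gas phase lies 8.0 kcal/mol over the calculated value.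

B: Past the saddle point, what do the two carbon-sulfur bonds show?

A: Look again at S9 and its two ring carbons. At 74% of the stretch of the path in which the bonds change the electronic energy at B3LYP-D3(BJ)/def2-SVP in the gas phase is 20.7 kcal/mol above the minimum at the reactant end of the path, with C1-S9 at 2.57 Å (bond order 0.15), C7-S9 at 2.61 Å (0.13).

B: Do C1-S9 and C7-S9 go one after the other?

A: Each bond has its own mark on the path. C7-S9 is half changed at 44% of the stretch of the path in which the bonds change, and C1-S9 is half changed at 47% of that stretch. On the sequence, the blind forecast that C1-S9 would change before C7-S9 along the path does not hold: along the path C7-S9 and C1-S9 change together.

B: And the shape of the whole path?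

A: The forecast that the path would run in one stage holds: along the path the bonds change in one stage.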